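`C[N:6]1[CH2:5][C@@:1](C)(c2ccc([N+](=O)[O-])cc2)[C:4]1=O`

Bonds to keep an eye on are C1-C4 and C5-N6, in `C[N:6]1[CH2:5][C@@:1](C)(c2ccc([N+](=O)[O-])cc2)[C:4]1=O>>C[N:6]=[C:4]=O.C[C:1](c1ccc([N+](=O)[O-])cc1)=[CH2:5]`. The step drawn here, read from left to right, is a [2+2] cycloreversion of a beta-lactam to an alkene and an isocyanate. The reactant `C[N:6]1[CH2:5][C@@:1](C)(c2ccc([N+](=O)[O-])cc2)[C:4]1=O` is a four-membered ring of N6, C5, C1 and C4. N6 is the ring nitrogen and carries a methyl group. C4 is the carbonyl carbon, bonded to N6 and C1 and double-bonded to its oxygen. C5 is a methylene carbon lying between N6 and C1. C1 is quaternary: besides C4 and C5 it bears a methyl group and a phenyl ring with a nitro group para to C1, and it is the one stereocentre in the molecule. The two bonds that break are opposite each other in the ring: C1-C4 joins the carbonyl carbon to the quaternary carbon, and C5-N6 joins the methylene carbon to the nitrogen. Losing both splits the ring into two molecules. One is methyl isocyanate, `C[N:6]=[C:4]=O`, where N6-C4 rises to a double bond and C4 bears two double bonds, one to N6 and one to oxygen. The other is the alkene `[CH2:5]=[C:1](C)c1ccc([N+](=O)[O-])cc1`, where C1-C5 rises to a double bond: C5 is a methylene end, and C1 is a stereocentre no more. On geometries from B3LYP-D3(BJ)/def2-SVP throughout: electronic energies in the gas phase, with barriers from the reactant at its lowest located minimum. From B3LYP-D3(BJ)/def2-SVP to B3LYP-D3(BJ)/def2-TZVP this step's barrier goes from 56.4 kcal/mol to 51.9 kcal/mol: by -4.5 kcal/mol. That move has a median of -4.9 kcal/mol in its class (46 steps computed alike) and runs from -5.3 kcal/mol to -4.2 kcal/mol in eight of ten: this step lies inside that span. Take what B3LYP-D3(BJ)/def2-SVP gives for the barrier of a next step computed alike, add the class's median, and the result estimates the B3LYP-D3(BJ)/def2-TZVP barrier within an allowance of 0.7 kcal/mol: the sum lay that near in eight of ten or more of the steps counted. Left as it stands, this step's 56.4 kcal/mol at B3LYP-D3(BJ)/def2-SVP lies 4.5 kcal/mol from its barrier at B3LYP-D3(BJ)/def2-TZVP; the sum with the median is 51.5 kcal/mol, 0.4 kcal/mol the distance left: within the allowance. This step does not belong to the 46 steps counted.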